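The forecaster could see the structures of the step, the bonds that change, the level of theory and the medium; it could see no number of the calculation. The step as drawn is `c1ccc([N+:7](=[CH2:9])[O-:3])cc1.C/[CH:1]=[CH:4]\OC(F)(F)F>>C[C@@H:1]1[CH2:9][N:7](c2ccccc2)[O:3][C@@H:4]1OC(F)(F)F`. The step drawn here, read from left to right, is a 1,3-dipolar cycloaddition of a nitrone to an alkene. Partner A is `[CH2:9]=[N+:7]([O-:3])c1ccccc1`, which bears O3, N7 and C9, and partner B is `C/[CH:1]=[CH:4]\OC(F)(F)F`, which bears C1 and C4.

In partner A, N7 carries the phenyl ring and a formal positive charge, is double-bonded to the methylene carbon C9 and is singly bonded to O3, which carries a formal negative charge. In partner B, C1 carries the methyl group, C4 carries the trifluoromethoxy group, and C1 and C4 are joined by a double bond. Two bonds form, C9-C1 and O3-C4, and the drawn product is a five-membered ring of C1, C9, N7, O3 and C4. C9-N7 drops to a single bond, and C1-C4 drops to a single bond. In the drawn ring, N7 is neutral and still bears the phenyl ring, while the methyl group stays on C1 and the trifluoromethoxy group stays on C4.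

From these structures the forecaster reasoned that the bond between the two carbon atoms C9 and C1 would be the more advanced at the transition state. It expected the forming O3-C4 bond to stay longer and weaker at that point. The forecaster pictured both distances as still long, and it reasoned that a strongly exothermic step should reach its transition state early. For the barrier, the forecaster assumed a moderate frontier gap between the nitrone and an alkene with an oxygen substituent. It reasoned that this gap should set the height of the barrier. The forecaster expected the complex of the two partners to be slightly stabilized, and it thought that this would raise the apparent barrier a little.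

The saddle point on the path has a single imaginary frequency of 408i cm-1, and along the path the bonds change in one stage. The optimised structure of that saddle point has C9-C1 at 2.17 Å at the transition state. The forecast of 2.20 Å for C9-C1 turned out 0.03 Å too long, which counts as a hit. At the oxygen terminus of the dipole the structure has O3-C4 at 2.21 Å. The forecast of 2.32 Å for O3-C4 turned out 0.11 Å too long, which counts as a hit. The ring of the product gives the scale for these distances, with C9-C1 at 1.55 Å at the product end of the path and O3-C4 at 1.41 Å. Of the stretching of the two forming bonds in the imaginary mode, C9-C1 makes up 65%.

The bond orders are of Wiberg's kind, in the IAO basis and the charges are IAO charges, at B3LYP-D3(BJ)/def2-SVP. The new bonds carry C9-C1 with a bond order of 0.38 at the transition state and O3-C4 with a bond order of 0.29. Inside the two partners stand C9-N7 with a bond order of 1.35, C1-C4 with a bond order of 1.49 and N7-O3 with a bond order of 1.21. C9-C1 stands at 39% of its change in bond order, and O3-C4 stands at 28% of its change in bond order. The two forming bonds have made 34% of their change in bond order on average. The blind forecast that the transition state would be early holds: the saddle point is early.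

The setting, unless another is named: electronic energy with zero-point energy, ωB97M-V/def2-TZVP//B3LYP-D3(BJ)/def2-SVP, the gas phase, with a barrier measured from the complex of the two partners. The path computed for this step runs through the endo saddle point, though the exo one is lower in energy. The frontier orbitals enter next. Partner A has the HOMO of partner A at -6.2 eV at B3LYP-D3(BJ)/def2-SVP and the LUMO of partner A at -1.6 eV at B3LYP-D3(BJ)/def2-SVP. Partner B has the HOMO of partner B at -7.0 eV at B3LYP-D3(BJ)/def2-SVP and the LUMO of partner B at 0.2 eV at B3LYP-D3(BJ)/def2-SVP. The gap from the HOMO of partner A to the LUMO of partner B at B3LYP-D3(BJ)/def2-SVP, 6.3 eV, is larger than the gap from the HOMO of partner B to the LUMO of partner A at B3LYP-D3(BJ)/def2-SVP, 5.5 eV. Charge passes between the partners on the way up: partner B has given up 0.04 e of charge at the transition state, and partner A has taken up 0.04 e of charge at the transition state. The oxygen terminus shows a charge of -0.50 e on O3 at the reactant end of the path and a charge of -0.46 e on O3 at the transition state. The alkene carbon C4 shows a charge of 0.01 e on C4 at the reactant end of the path and a charge of 0.08 e on C4 at the transition state.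

The cost of reshaping each partner for the saddle point comes next. The electronic distortion energy of partner A at B3LYP-D3(BJ)/def2-SVP in the gas phase, 11.0 kcal/mol, is larger than that of partner B, 9.7 kcal/mol. The 11.0 kcal/mol of electronic energy to distort partner A, the 9.7 kcal/mol of electronic energy to distort partner B and the electronic interaction energy of -16.4 kcal/mol between them add up to the barrier of 4.3 kcal/mol in electronic energy above the separated molecules at B3LYP-D3(BJ)/def2-SVP in the gas phase. The path as a whole has a -33.8 kcal/mol reaction energy between the minima at the two ends of the path, in electronic energy with zero-point energy at ωB97M-V/def2-TZVP//B3LYP-D3(BJ)/def2-SVP in the gas phase. The height of the step is a barrier of 17.0 kcal/mol above the complex of the two partners, in electronic energy with zero-point energy at ωB97M-V/def2-TZVP//B3LYP-D3(BJ)/def2-SVP in the gas phase. The blind forecast of 13.0 kcal/mol for the barrier in electronic energy with zero-point energy above the complex of the two partners at ωB97M-V/def2-TZVP//B3LYP-D3(BJ)/def2-SVP in the gas phase turned out 4.0 kcal/mol too low.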